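`N[C:5]1=[C:1](N)C[N:4](N)[C:6](=O)N1`

A: The bonds to be made are C6-C5 and N4-C1; the bond to be broken is N4-C6. The reactant is `N[C:5]1=[C:1](N)C[N:4](N)[C:6](=O)N1`, a six-membered ring in which the carbonyl carbon C6 sits between N4 and the ring nitrogen that is bonded to C5.

B: And the product?

A: `N[C@@:5]1([C@@:1]2(N)C[N:4]2N)N[C:6]1=O`. C6 is now bonded to C5, so a three-membered ring with the carbonyl group in it closes. N4 is bonded to C1 and still to the methylene carbon, so a three-membered ring closes as well. The two small rings are joined through C5-C1, which drops to a single bond.

B: So N4 gives up the carbonyl carbon and takes C1, while C6 takes C5. The reacting atoms are C6, C5, C1 and N4, and at the transition state they form a ring of four atoms. What do you want to know?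

A: Three things. Where on the path does the transition state lie? Does N4 reach C1 while C6 is reaching C5, or is there a sequence? And how high is the barrier?

B: Conventions, then, since energies and bond orders are coming.

A: For the energies, barriers are counted from the minimum at the reactant end of the path; unless something else is named they are given in electronic energy, in the gas phase, at B3LYP-D3(BJ)/def2-SVP. For the bonds, the bond orders are of Wiberg's kind, in the IAO basis.

B: Start at the reactant end. Where do the three changing bonds stand there, and what is the energy?

A: In the calculation, at 2% of the stretch of the path in which the bonds change the electronic energy at B3LYP-D3(BJ)/def2-SVP in the gas phase is 44.8 kcal/mol above the minimum at the reactant end of the path, with C6-C5 at 2.02 Å (bond order 0.09), N4-C1 at 2.28 Å (0.01), N4-C6 at 1.48 Å (1.02).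

B: Next I look at N4, the atom with one bond to give up and one to take. Which of these comes when?

A: Along the path N4-C1 lags behind N4-C6.

B: And the two new bonds against each other?

A: Along the path C6-C5 changes before N4-C1.

B: Give me marks on the path for those two.

A: The computed bond orders show that C6-C5 is half changed at 26% of the stretch of the path in which the bonds change, and that N4-C1 is half changed at 64% of that stretch.

B: Now the first question. Where is the top?

A: On the computed path the transition state lies at 55% of that stretch.

B: How high is it?

A: The saddle point stands for a barrier of 96.8 kcal/mol in electronic energy above the minimum at the reactant end of the path at B3LYP-D3(BJ)/def2-SVP in the gas phase. A single-point energy on the same geometries yields a barrier of 97.4 kcal/mol in electronic energy above the minimum at the reactant end of the path at ωB97M-V/def2-TZVP//B3LYP-D3(BJ)/def2-SVP in the gas phase.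

B: Then go to the product end. Look at the three-membered rings and at the distance between N4 and the carbonyl carbon.

A: The optimised path ends its stretch like this: at 99% of the stretch of the path in which the bonds change the electronic energy at B3LYP-D3(BJ)/def2-SVP in the gas phase is 83.8 kcal/mol above the minimum at the reactant end of the path, with C6-C5 at 1.47 Å (bond order 0.89), N4-C1 at 1.61 Å (0.79), N4-C6 at 2.45 Å (0.05).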